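The forecaster could see the two drawn structures, the list of bonds that change, the level of theory and the medium; no energy, length or bond order of the calculation was available to it. The reaction is `[CH:9]#[N+:3][NH-:4].COC(=O)[C:7](NC(C)=O)=[CH2:6]>>COC(=O)[C@:7]1(NC(C)=O)[CH:9]=[N:3][NH:4][CH2:6]1`, and partner A is `[CH:9]#[N+:3][NH-:4]`, which bears N3, N4 and C9, and partner B is `[CH2:6]=[C:7](NC(C)=O)C(=O)OC`, which bears C6 and C7. Read off the drawing, partner A is a chain of three heavy atoms, with C9 at one end, N3 bearing the formal positive charge in the middle, and N4 bearing the formal negative charge at the other end. Partner B is an alkene in which C7 carries both the methyl ester group and the acetamido group, while C6 is an unsubstituted methylene end. C9-C7 forms and N4-C6 forms, so a ring closes, and the product `COC(=O)[C@]1(NC(C)=O)C=NNC1` holds a ring of five atoms.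

The forecaster reasoned that no bond is broken while new sigma bonds are made, so that the step should release much energy. From that release it expected a transition state lying early on the path, and it expected both new bonds to be still long there. The forecaster thought that the two groups on C7 would encumber this carbon and would stabilise radical-like character developing on it. It therefore expected C9-C7 to be the longer of the two forming bonds and N4-C6 to be somewhat more advanced. For the barrier, the forecaster argued that a dipole of this kind should be reactive toward such an alkene by way of a small frontier-orbital gap. It expected a penalty at the substituted carbon and a loss of conjugation in partner B to be added to that.

The calculation locates a saddle point in which the reacting atoms form a ring of five atoms, with the ester carbonyl group s-trans to the C7-C6 double bond and with a single imaginary frequency of 413i cm-1; the path runs in one stage. The geometry comes next, beginning with the bond to the substituted carbon. The optimised structure has C9-C7 measuring 2.46 Å at the transition state, against C9-C7 measuring 1.53 Å at the product end of the path. The blind forecast of 2.35 Å for C9-C7 at the transition state was 0.11 Å too short, which counts as a hit. At the methylene end the same structure has N4-C6 measuring 2.10 Å, to be set beside N4-C6 measuring 1.47 Å at the product end of the path. For this second distance, the blind forecast of 2.25 Å for N4-C6 at the transition state was 0.15 Å too long, which counts as a hit.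

How far have the bonds come at this point? A convention is needed here: the bond orders are of Wiberg's kind, in the IAO basis and the charges are IAO charges, at B3LYP-D3(BJ)/def2-SVP. By that count C9-C7 has made 21% of its change in bond order at the transition state, and N4-C6 has made 37% of its change in bond order. Within the dipole and the alkene the computed values are C9-N3 with a bond order of 2.17, N3-N4 with a bond order of 1.44 and C7-C6 with a bond order of 1.49. In addition, on average the two forming bonds stand at 29% of their change in bond order. On the place of the saddle point along the path, the blind forecast that the transition state would be early holds: the saddle point is early.

The energies remain, and their convention is stated once: barriers are counted from the separated molecules; unless something else is named they are given in electronic energy, in the gas phase, at ωB97M-V/def2-TZVP//B3LYP-D3(BJ)/def2-SVP. The energy balance of the whole step is a reaction energy of -61.4 kcal/mol in electronic energy between the separate, relaxed molecules of the two sides at ωB97M-V/def2-TZVP//B3LYP-D3(BJ)/def2-SVP in the gas phase. The frontier orbitals of the two molecules are separated by a gap of 5.1 eV from the HOMO of partner A to the LUMO of partner B at B3LYP-D3(BJ)/def2-SVP. A split of the barrier at the level of the geometry is also available: the 14.0 kcal/mol of electronic energy to distort partner A, the 7.5 kcal/mol of electronic energy to distort partner B and the electronic interaction energy of -20.1 kcal/mol between them add up to the barrier of 1.4 kcal/mol in electronic energy above the separated molecules at B3LYP-D3(BJ)/def2-SVP in the gas phase. At the reference level the calculation gives a barrier in electronic energy above the separated molecules at ωB97M-V/def2-TZVP//B3LYP-D3(BJ)/def2-SVP in the gas phase that comes to 5.2 kcal/mol. The blind forecast of 12.0 kcal/mol for the barrier in electronic energy above the separated molecules at ωB97M-V/def2-TZVP//B3LYP-D3(BJ)/def2-SVP in the gas phase was 6.8 kcal/mol too high.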